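The case is a single ring closure, `C=[C:1]=[C:2](C)/[N:4]=[C:7](\C)N>>C=[C:1]1[C:2](C)=[N:4][C:7]1(C)N`. As drawn, the reactant `C=[C:1]=[C:2](C)/[N:4]=[C:7](\C)N` is an open chain. C1 is the central carbon of an allene: on one side it carries a terminal methylene end, on the other it is doubly bonded to C2. C2 bears a methyl group and is singly bonded to N4. N4 in turn is doubly bonded to C7, and C7 carries a methyl group and an amino group. The chain C1, C2, N4, C7 thus holds two double bonds separated by one single bond, with a further double bond from C1 to the methylene end, outside the reacting chain.

In the product `C=[C:1]1[C:2](C)=[N:4][C:7]1(C)N` the two ends of this chain are joined. C7-C1 forms, so a ring of four atoms closes, and these same four atoms make up the ring of the transition state. C2-C1 drops to a single bond, C2-N4 rises to a double bond, and C7-N4 drops to a single bond. The methylene end stays doubly bonded to C1 and now stands outside the ring; C7 keeps its methyl and amino groups and has four single bonds.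

Three questions are open. How high is the climb? Where on the path does the transition state lie? Do the four bond changes come in one stage or in several?

Two conventions are needed for what comes next: unless something else is named, an energy here is an electronic energy at B3LYP-D3(BJ)/def2-SVP in the gas phase, and a barrier is counted from the minimum at the reactant end of the path; the bond orders are of Wiberg's kind, in the IAO basis and the charges are IAO charges.

The quantity to watch along the path is the distance between the two chain ends, C7 and C1, with its bond order. At the reactant end of the stretch the calculation finds that 1% into the stretch of the path in which the bonds change, the electronic energy at B3LYP-D3(BJ)/def2-SVP in the gas phase stands at 21.2 kcal/mol above the minimum at the reactant end of the path; C7-C1 is 2.50 Å long (bond order 0.09).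

The next thing to ask is where the top of the profile stands. According to the calculation, the transition state lies at 40% of the stretch of the path in which the bonds change, and judged by how far the bond changes have come, the transition state is early. The new bond itself has its own mark on the path: C7-C1 is half changed at 48% of the stretch of the path in which the bonds change.

A point on the product side of the saddle shows the same pair of atoms again. There, 51% into the stretch of the path in which the bonds change, the electronic energy at B3LYP-D3(BJ)/def2-SVP in the gas phase stands at 29.2 kcal/mol above the minimum at the reactant end of the path; C7-C1 is 2.06 Å long (bond order 0.52).

On the matter of sequence, the calculation finds that along the path the bonds change in one stage.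

There remains the height of the climb. For the path itself the calculation gives a barrier of 30.4 kcal/mol in electronic energy above the minimum at the reactant end of the path at B3LYP-D3(BJ)/def2-SVP in the gas phase. A single-point treatment on the same geometries gives a barrier of 30.5 kcal/mol in electronic energy above the minimum at the reactant end of the path at ωB97M-V/def2-TZVP//B3LYP-D3(BJ)/def2-SVP in the gas phase.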